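`N#CC[C@H:3]1[CH2:9][O:5][C:4]1=O`

A: C3 of `N#CC[C@H:3]1[CH2:9][O:5][C:4]1=O` carries the cyanomethyl group and one hydrogen. Next to it stands C9, a ring methylene. O5 links C9 to C4, and C4 is the carbonyl carbon, bonded to C3 as well.

B: How large is the ring?

A: The ring of `N#CC[C@H]1COC1=O` has four atoms.

B: And the fork?

A: Each path breaks two ring bonds. On the loss of carbon dioxide path, `N#CC[C@H:3]1[CH2:9][O:5][C:4]1=O>>N#CC[CH:3]=[CH2:9].O=[C:4]=[O:5]`, C3-C4 and C9-O5 break. On that path C3-C9 rises to a double bond, and O5-C4 rises to a double bond. On the loss of a ketene path, `N#CC[C@H:3]1[CH2:9][O:5][C:4]1=O>>N#CC[CH:3]=[C:4]=O.[CH2:9]=[O:5]`, C3-C9 and O5-C4 break. On that path C3-C4 rises to a double bond, and C9-O5 rises to a double bond.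

B: Where do the ring atoms end up?

A: On the first path C4 leaves with both its oxygens, and C3 and C9 stay bonded as the alkene `[CH2:9]=[CH:3]CC#N`. On the second path C4 stays on C3 with the carbonyl oxygen, giving the ketene `N#CCC=C=O`, and C9 leaves with O5 as formaldehyde.

B: Does anything happen at the cyano group?

A: Neither path touches it. The cyano group and the methylene that carries it stay bonded to C3 in both products.

B: What would one expect from the structures alone?

A: The forecaster reasoned that carbon dioxide would be an exceptionally stable fragment. It argued that the alkene partner would be an ordinary terminal double bond. The forecaster thought that both fragments would be well formed as the ring opened, and that the transition state would inherit their stabilization. The forecaster judged that the ketene would be reactive, and that formaldehyde would be a rather unstable carbonyl. The forecaster expected that the loss of carbon dioxide path would have the lower barrier. It guessed a figure for the gap as well. Unless something else is named, an energy here is an electronic energy at ωB97M-V/def2-TZVP on geometries from B3LYP-D3(BJ)/def2-SVP in the gas phase, and a barrier is counted from the reactant at its lowest located minimum. The blind forecast that the loss of carbon dioxide path would have the lower barrier holds: the barrier in electronic energy above the reactant at its lowest located minimum at ωB97M-V/def2-TZVP//B3LYP-D3(BJ)/def2-SVP in the gas phase on the loss of a ketene path, 63.6 kcal/mol, is higher than that on the loss of carbon dioxide path, 44.3 kcal/mol. On the size of the gap, the blind forecast of 12.0 kcal/mol for the gap by which the loss of carbon dioxide path would lie below the other, both barriers taken in electronic energy above the reactant at its lowest located minimum at ωB97M-V/def2-TZVP//B3LYP-D3(BJ)/def2-SVP in the gas phase, came out 7.3 kcal/mol too small.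

B: Follow the loss of carbon dioxide path to its saddle point.

A: By bond order is meant the Wiberg bond order in the IAO basis, by charge the IAO charge, at B3LYP-D3(BJ)/def2-SVP. In the calculation, the two breaking bonds have made 59% of their change in bond order on average at the transition state of the loss of carbon dioxide path, and C9-O5 is further along than C3-C4 at the transition state of the loss of carbon dioxide path. This saddle point has a synchronicity of 0.79 at the transition state of the loss of carbon dioxide path, and the transition state of the loss of carbon dioxide path is central.

B: And the loss of a ketene path?

A: The two breaking bonds have made 65% of their change in bond order on average at the transition state of the loss of a ketene path. The optimised saddle point here has a synchronicity of 0.96 at the transition state of the loss of a ketene path, and the transition state of the loss of a ketene path is late.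

B: What about the energies of the two product sides?

A: The reaction energy in electronic energy between the separate, relaxed molecules of the two sides at ωB97M-V/def2-TZVP//B3LYP-D3(BJ)/def2-SVP in the gas phase on the loss of a ketene path, 38.7 kcal/mol, is higher than that on the loss of carbon dioxide path, -11.7 kcal/mol.

B: Where does that leave the two paths?

A: The loss of carbon dioxide path is favoured over the loss of a ketene path, of the paths computed, and the barrier in electronic energy above the reactant at its lowest located minimum at ωB97M-V/def2-TZVP//B3LYP-D3(BJ)/def2-SVP in the gas phase of the loss of a ketene path lies 19.3 kcal/mol above that of the loss of carbon dioxide path.

B: Now the ring atoms at the two saddle points. What does the carbonyl carbon carry?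

A: The charge on C4 at the transition state of the loss of a ketene path, 0.48 e, is more negative than that at the transition state of the loss of carbon dioxide path, 0.59 e.

B: And its neighbour, the carbon with the cyanomethyl group?

A: The charge on C3 at the transition state of the loss of carbon dioxide path, -0.23 e, is more positive than that at the transition state of the loss of a ketene path, -0.28 e.

B: The ring oxygen?

A: O5 shows a charge of -0.47 e on O5 at the transition state of the loss of carbon dioxide path, beside a charge of -0.45 e on O5 at the transition state of the loss of a ketene path.

B: That leaves the ring methylene.

A: The charge on C9 at the transition state of the loss of carbon dioxide path, -0.03 e, is more negative than that at the transition state of the loss of a ketene path, 0.11 e.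

B: Does the barrier go with the charge on C9 at the transition state?

A: In this pair the lower barrier in electronic energy above the reactant at its lowest located minimum at ωB97M-V/def2-TZVP//B3LYP-D3(BJ)/def2-SVP in the gas phase goes with the more negative charge on C9 at the transition state.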